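`C[O:1]/[C:4](C)=N\[CH:3]=[CH:7]/C`

Question: what barrier do two kinds of calculation on the same geometries give for this step, where does the step stand among its like, and what allowance does a next step of its class need?

A methoxy group and a methyl group sit on C4, a hydrogen sits on C3, and a hydrogen and a methyl group sit on C7 in `C[O:1]/[C:4](C)=N\[CH:3]=[CH:7]/C>>C[O:1][CH:7](C)[CH:3]1N=[C:4]1C`. The steps classed with this one are steps that start from one molecule, taken from a public data set and computed anew; they share one pattern of bonds with it: a carbon-carbon bond forms, a carbon-oxygen bond forms, a carbon-oxygen bond breaks and a carbon-carbon double bond becomes a single bond. The sorting looks at the changing bonds and at which of them share an atom, at nothing beyond in the molecule; the members hold up to 10 non-hydrogen atoms.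

The reactant is one open chain: C4 is double-bonded to the nitrogen, the nitrogen is singly bonded to C3, and C3 is double-bonded to C7. The methoxy group passes from C4 to C7: C4-O1 breaks and C7-O1 forms. C4-C3 forms in the same step, and C3-C7 drops to a single bond. At the saddle point the reacting atoms C4, C3, C7 and O1 form a ring of four atoms. The product carries a new three-membered ring of C3, C4 and the nitrogen. C4 now bears only its methyl group outside that ring, C3 bears a hydrogen and the side chain through C7, and C7 bears the methoxy group, a hydrogen and a methyl group.

The geometries come from B3LYP-D3(BJ)/def2-SVP; the barriers, electronic energies in the gas phase, count from the minimum at the reactant end of the path. -2.2 kcal/mol: by so much this step's barrier moves from M06-2X/def2-TZVP, 95.5 kcal/mol, to ωB97M-V/def2-TZVP, 93.3 kcal/mol. The class's own record, 125 steps computed alike: a median move of -2.7 kcal/mol, eight of ten from -3.8 kcal/mol to -1.8 kcal/mol: this step lies inside that span. The barrier at ωB97M-V/def2-TZVP of a next step computed alike is estimated by its barrier at M06-2X/def2-TZVP with the class's median added, give or take 1.1 kcal/mol: of the steps counted, eight of ten or more bear that out. Taken as it is, this step's barrier at M06-2X/def2-TZVP misses the one at ωB97M-V/def2-TZVP by 2.2 kcal/mol; once the median is added the distance is 0.5 kcal/mol (the sum: 92.8 kcal/mol): within the allowance. The 125 steps counted include this step.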